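What do the two paths share, and what has to be known before anything can be said about them? Each starts from a four-membered ring, drawn as `O=[C:9]1[CH:6]=[CH:3][C@H:7]1Oc1ccccc1` on one path and as `O=[C:9]1[CH:6]=[CH:3][C@@H:7]1Oc1ccccc1` on the other; the two drawings differ only in the configuration at C7. They are mirror images, and either enantiomer can take either path. In that ring, C9 carries the carbonyl oxygen, C6 and C3 are joined by the ring's double bond, and C7 carries a hydrogen and the phenoxy group.

The ring opens to a chain on both paths, and the bond changes can be read straight off the drawings. C9-C7 breaks. C9-C6 rises to a double bond. C3-C7 rises to a double bond. C6-C3 drops to a single bond. The chain ends in a ketene at C9 and carries the phenoxy group on C7. The list of changing bonds is one list for both paths, and the fork lies in the name of the alkene. The Z-alkene path ends in `O=C=C/C=C\Oc1ccccc1`, and the E-alkene path ends in `O=C=C/C=C/Oc1ccccc1`.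

The drawings leave every question of size open. How far has C9-C7 stretched at each saddle point? How high does each saddle point stand above the reactant? Do the charges on C9 and C7 differ between the two saddle points? And how do the two open chains compare in energy? Each of these needs a number of its own, and the terms come before the numbers: bond orders are Wiberg bond orders in the IAO basis and charges are IAO charges, at B3LYP-D3(BJ)/def2-SVP.

Take the Z-alkene path. The breaking bond is the one to look at, and the optimised saddle point has C9-C7 measuring 2.14 Å at the Z-alkene transition state. The E-alkene path needs that check too, and its optimised saddle point has C9-C7 measuring 2.09 Å at the E-alkene transition state. Where do these structures stand between reactant and product? The transition state is central in both paths.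

A bond length is one thing, and the height of a saddle point is another question. How high is each barrier, then, from the reactant? What follows is electronic energy at ωB97M-V/def2-TZVP on geometries from B3LYP-D3(BJ)/def2-SVP in the gas phase wherever nothing else is named, with each barrier counted from the reactant at its lowest located minimum. For the two paths, the calculation finds that from the Z-alkene path to the E-alkene path the barrier in electronic energy above the reactant at its lowest located minimum at ωB97M-V/def2-TZVP//B3LYP-D3(BJ)/def2-SVP in the gas phase goes down by 10.4 kcal/mol, from 35.9 kcal/mol to 25.5 kcal/mol. The E-alkene path is favoured over the Z-alkene path, of the paths computed.

A sceptic now asks what differs at the two saddle points, one property at a time. The breaking bond comes up again, this time with the two structures side by side: C9-C7 at the E-alkene transition state, 2.09 Å, is shorter than that bond at the Z-alkene transition state, 2.14 Å. Does the charge on the carbonyl carbon separate the two structures? The charge on C9 at the Z-alkene transition state, 0.38 e, is more positive than that at the E-alkene transition state, 0.35 e. And what of the carbon that carries the phenoxy group? The charge on C7 at the Z-alkene transition state, -0.04 e, and that at the E-alkene transition state, -0.02 e, are about the same.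

The open chains themselves are still to be compared, each against its reactant. The reaction energy in electronic energy between the separate, relaxed molecules of the two sides at ωB97M-V/def2-TZVP//B3LYP-D3(BJ)/def2-SVP in the gas phase on the Z-alkene path, -6.3 kcal/mol, is lower than that on the E-alkene path, -3.7 kcal/mol. The last thing to ask is whether the two barriers stay apart with the method that gave the geometries. The barrier in electronic energy above the reactant at its lowest located minimum at B3LYP-D3(BJ)/def2-SVP in the gas phase on the E-alkene path, 21.8 kcal/mol, is lower than that on the Z-alkene path, 32.2 kcal/mol.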